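`C[C:2]1(C)[O:9][CH:3]=[C:4]1c1ccco1`

Two methyl groups sit on C2, the carbon that carries the ring oxygen O9. The other neighbour of C2 is C4, which bears a furan ring. C3 carries one hydrogen and is drawn double-bonded to C4. The starting material is a four-membered ring with one oxygen in it. The reaction as drawn is `C[C:2]1(C)[O:9][CH:3]=[C:4]1c1ccco1>>C[C:2](C)=[C:4](c1ccco1)[CH:3]=[O:9]`. As drawn, from left to right, this step is a four-electron ring opening of a 2H-oxete. O9-C2 breaks. C3-C4 drops to a single bond, while O9-C3 and C4-C2 each rise to a double bond. C3 ends up as an aldehyde carbon, and the furan ring stays on C4.

Anyone who makes molecules wants one number for a step like this, and here the questions begin. How high is the climb to the saddle point? Which kind of energy is being quoted? And from which starting point is the climb counted?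

Energies are given in electronic energy at ωB97M-V/def2-TZVP//B3LYP-D3(BJ)/def2-SVP in the gas phase, unless something else is named, and a barrier is counted from the reactant at its lowest located minimum. On that footing, the step stands at a barrier of 28.0 kcal/mol in electronic energy above the reactant at its lowest located minimum at ωB97M-V/def2-TZVP//B3LYP-D3(BJ)/def2-SVP in the gas phase. Now take the same saddle point through the other kinds of energy, one at a time. With zero-point energy in the count, the step has a barrier of 26.0 kcal/mol in electronic energy with zero-point energy above the reactant at its lowest located minimum at ωB97M-V/def2-TZVP//B3LYP-D3(BJ)/def2-SVP in the gas phase. Enthalpy comes next, with a barrier of 26.2 kcal/mol in enthalpy above the reactant at its lowest located minimum at ωB97M-V/def2-TZVP//B3LYP-D3(BJ)/def2-SVP in the gas phase. For free energy, the entry is a barrier of 25.4 kcal/mol in free energy (harmonic, 1 atm) above the reactant at its lowest located minimum at ωB97M-V/def2-TZVP//B3LYP-D3(BJ)/def2-SVP in the gas phase. Handling the low modes after Grimme gives a barrier of 25.7 kcal/mol in free energy (low modes after Grimme, 1 atm) above the reactant at its lowest located minimum at ωB97M-V/def2-TZVP//B3LYP-D3(BJ)/def2-SVP in the gas phase.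

The standard state of a free energy is the agreed reference concentration or pressure at which each species is taken to stand, and for dissolved species it is a fixed concentration. On the molar standard state, the harmonic entry is a barrier of 25.4 kcal/mol in free energy (harmonic, 1 M) above the reactant at its lowest located minimum at ωB97M-V/def2-TZVP//B3LYP-D3(BJ)/def2-SVP in the gas phase. The entry with low modes after Grimme is a barrier of 25.7 kcal/mol in free energy (low modes after Grimme, 1 M) above the reactant at its lowest located minimum at ωB97M-V/def2-TZVP//B3LYP-D3(BJ)/def2-SVP in the gas phase.

That leaves the starting point of the count. Every figure so far starts from the reactant at its lowest located minimum. The minimum at the reactant end of the path is a starting point of its own, and counting from it the calculation has a barrier of 27.5 kcal/mol in electronic energy above the minimum at the reactant end of the path at ωB97M-V/def2-TZVP//B3LYP-D3(BJ)/def2-SVP in the gas phase.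

Where does the step lead? The step has a reaction energy of -19.7 kcal/mol in electronic energy between the minima at the two ends of the path at B3LYP-D3(BJ)/def2-SVP in the gas phase. It also has a reaction energy of -16.9 kcal/mol in electronic energy between the minima at the two ends of the path at ωB97M-V/def2-TZVP//B3LYP-D3(BJ)/def2-SVP in the gas phase.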